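Which bonds have to be made in `c1csc([C:2]#[N+:7][O-:3])c1.Cl[CH:4]=[CH2:8]>>Cl[C@H:4]1[O:3][N:7]=[C:2](c2cccs2)[CH2:8]1`? Look at the labels: C2-C8 forms and O3-C4 forms, and those are the two new bonds. No bond is drawn as breaking outright. C2-N7 drops from a triple to a double bond, and C8-C4 drops to a single bond. The chlorine stays on C4 and the thiophene ring stays on C2. The product carries a new ring of five atoms: C2, C8, C4, O3 and N7.

The step drawn here, read from left to right, is a 1,3-dipolar cycloaddition of a nitrile oxide to an alkene.

Now, what do you answer when somebody asks for the barrier of this step? How high is the climb from the two separated molecules? And what happens to that figure when you change the kind of energy you quote? Let us go through it one kind at a time.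

Before any energy, take note of the convention: the level is ωB97M-V/def2-TZVP//B3LYP-D3(BJ)/def2-SVP in the gas phase, the energies are given in electronic energy and a barrier is counted from the separated molecules, unless something else is named.

Start with the bare electronic energy, where the calculation finds a barrier of 14.0 kcal/mol in electronic energy above the separated molecules at ωB97M-V/def2-TZVP//B3LYP-D3(BJ)/def2-SVP in the gas phase.

What does zero-point energy do? The barrier, counted from the separated molecules, moves by 0.8 kcal/mol when electronic energy with zero-point energy takes the place of electronic energy at B3LYP-D3(BJ)/def2-SVP in the gas phase: the two values count as about the same. Your figure for that kind is a barrier of 14.8 kcal/mol in electronic energy with zero-point energy above the separated molecules at ωB97M-V/def2-TZVP//B3LYP-D3(BJ)/def2-SVP in the gas phase.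

The enthalpy of activation is the heat content of the transition state minus that of the separated reactants, with thermal motion counted in at the chosen temperature. For this step you can write down a barrier of 14.3 kcal/mol in enthalpy above the separated molecules at ωB97M-V/def2-TZVP//B3LYP-D3(BJ)/def2-SVP in the gas phase. The barrier, counted from the separated molecules, moves by 0.3 kcal/mol when enthalpy takes the place of electronic energy at B3LYP-D3(BJ)/def2-SVP in the gas phase: the two values count as about the same.

And free energy? Here you meet a barrier of 26.6 kcal/mol in free energy (harmonic, 1 atm) above the separated molecules at ωB97M-V/def2-TZVP//B3LYP-D3(BJ)/def2-SVP in the gas phase. The barrier, counted from the separated molecules, rises by 12.6 kcal/mol when free energy (harmonic, 1 atm) takes the place of electronic energy at B3LYP-D3(BJ)/def2-SVP in the gas phase.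

Next, treat the low modes differently, and the calculation offers a barrier of 27.4 kcal/mol in free energy (low modes after Grimme, 1 atm) above the separated molecules at ωB97M-V/def2-TZVP//B3LYP-D3(BJ)/def2-SVP in the gas phase. The barrier, counted from the separated molecules, rises by 13.4 kcal/mol when free energy (low modes after Grimme, 1 atm) takes the place of electronic energy at B3LYP-D3(BJ)/def2-SVP in the gas phase.

What about the standard state? Change it, and you have a barrier of 24.7 kcal/mol in free energy (harmonic, 1 M) above the separated molecules at ωB97M-V/def2-TZVP//B3LYP-D3(BJ)/def2-SVP in the gas phase. The barrier, counted from the separated molecules, rises by 10.7 kcal/mol when free energy (harmonic, 1 M) takes the place of electronic energy at B3LYP-D3(BJ)/def2-SVP in the gas phase.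

Make both changes at once, and you arrive at a barrier of 25.5 kcal/mol in free energy (low modes after Grimme, 1 M) above the separated molecules at ωB97M-V/def2-TZVP//B3LYP-D3(BJ)/def2-SVP in the gas phase. The barrier, counted from the separated molecules, rises by 11.5 kcal/mol when free energy (low modes after Grimme, 1 M) takes the place of electronic energy at B3LYP-D3(BJ)/def2-SVP in the gas phase.

Where does the step lead? The step shows a -39.8 kcal/mol reaction energy in electronic energy between the minima at the two ends of the path at B3LYP-D3(BJ)/def2-SVP in the gas phase. The step has a -49.8 kcal/mol reaction energy in electronic energy between the minima at the two ends of the path at ωB97M-V/def2-TZVP//B3LYP-D3(BJ)/def2-SVP in the gas phase.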